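The step to read is `CC(C)(C)OC(=O)[C:3]([CH2:5][O:2][CH:6]=[CH2:9])=[CH2:1]>>CC(C)(C)OC(=O)[C:3](=[CH2:5])[CH2:1][CH2:9][CH:6]=[O:2]`. On the left, C3 carries the tert-butyl ester group and is bonded to both C1 and C5. C1 is a terminal methylene, double-bonded to C3, and C5 is a methylene joined to O2. O2 links on to C6, and C6 is double-bonded to the terminal methylene C9. Among the reacting carbons, C3 alone carries a group other than hydrogen.

Which bonds must change to reach the right side? C9-C1 forms and O2-C5 breaks. C6 ends up as an aldehyde carbon, so C6-O2 rises to a double bond and C9-C6 drops to a single bond. At the other end of the chain, C5-C3 rises to a double bond and C3-C1 drops to a single bond. The step drawn here, read from left to right, is a Claisen-type [3,3]-sigmatropic rearrangement of an allyl vinyl or allyl aryl ether, sulfide or amine.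

On which structures do the energies rest? The saddle point and the minima on both sides were optimised at B3LYP-D3(BJ)/def2-SVP. At the saddle point, the reacting atoms form a ring of six atoms in a boat shape. Every other level here is a single point on those structures.

How high is the barrier, then, and how much energy separates the two ends? What follows is electronic energy at B3LYP-D3(BJ)/def2-SVP in the gas phase, with each barrier counted from the reactant at its lowest located minimum, wherever nothing else is named. The calculation gives the step a 30.5 kcal/mol barrier in electronic energy above the reactant at its lowest located minimum at B3LYP-D3(BJ)/def2-SVP in the gas phase. Between the two minima it finds a reaction energy of -17.9 kcal/mol in electronic energy between the reactant and the product, each at its lowest located minimum at B3LYP-D3(BJ)/def2-SVP in the gas phase.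

What number comes from B3LYP-D3(BJ)/6-31G(d), a level that differs from the geometry's level in its basis set alone? These single points yield a 28.7 kcal/mol barrier in electronic energy above the reactant at its lowest located minimum at B3LYP-D3(BJ)/6-31G(d)//B3LYP-D3(BJ)/def2-SVP in the gas phase. With B3LYP-D3(BJ)/def2-SVP as the reference, B3LYP-D3(BJ)/6-31G(d)//B3LYP-D3(BJ)/def2-SVP gives a barrier, counted from the reactant at its lowest located minimum, that is 1.8 kcal/mol lower, in electronic energy in the gas phase. For the two ends of the step, the computed value is a reaction energy of -19.0 kcal/mol in electronic energy between the reactant and the product, each at its lowest located minimum at B3LYP-D3(BJ)/6-31G(d)//B3LYP-D3(BJ)/def2-SVP in the gas phase.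

And what comes from PBE0-D3(BJ)/def2-TZVP, a level that differs from the geometry's level in both functional and basis set? Here the saddle point stands at a 31.6 kcal/mol barrier in electronic energy above the reactant at its lowest located minimum at PBE0-D3(BJ)/def2-TZVP//B3LYP-D3(BJ)/def2-SVP in the gas phase. With B3LYP-D3(BJ)/def2-SVP as the reference, PBE0-D3(BJ)/def2-TZVP//B3LYP-D3(BJ)/def2-SVP gives a barrier, counted from the reactant at its lowest located minimum, that is 1.1 kcal/mol higher, in electronic energy in the gas phase. For the two ends, this calculation has a reaction energy of -18.1 kcal/mol in electronic energy between the reactant and the product, each at its lowest located minimum at PBE0-D3(BJ)/def2-TZVP//B3LYP-D3(BJ)/def2-SVP in the gas phase.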